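As drawn, the reactant `C[C@@:3](C(F)F)([CH2:1][CH:4]=[CH2:8])[CH:9]=[CH2:2]` is built around one quaternary carbon, C3. It carries four different groups: a methyl group, a difluoromethyl group, a vinyl group that begins at C9 and ends at the methylene carbon C2, and an allyl group that begins at the methylene carbon C1 and runs through C4 to the terminal carbon C8. Two terminal alkenes are thus held three bonds apart through C3, and the fluorinated group sits directly on an atom that takes part in the reaction.

The product `C/[C:3](C(F)F)=[CH:9]\[CH2:2][CH2:8][CH:4]=[CH2:1]` shows what has to happen. C8-C2 forms between the two alkene ends, and C1-C3 breaks at the quaternary centre. C4-C1 rises to a double bond and C3-C9 rises to a double bond, while C8-C4 drops to a single bond and C9-C2 drops to a single bond. C3 ends as an alkene carbon that still bears its methyl and difluoromethyl groups. At the saddle point the reacting atoms form a ring of six atoms, in a chair shape.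

The saddle point and the minima on both sides were optimised at B3LYP-D3(BJ)/def2-SVP; every other level enters as a single point on those structures. Two questions are then open. How high is the barrier of this step? And by how much does the number differ among the levels applied to this one saddle point?

A convention is needed before any energy appears: barriers are counted from the reactant at its lowest located minimum; unless something else is named they are given in electronic energy, in the gas phase, at B3LYP-D3(BJ)/def2-SVP.

The shifts are taken one level after another, starting from the level of the geometry. Within the same family of levels, at B3LYP-D3(BJ)/def2-SVP, in electronic energy, the D3(BJ) dispersion term lowers the barrier, counted from the reactant at its lowest located minimum, by 2.5 kcal/mol. With the other small basis set, going from B3LYP-D3(BJ)/def2-SVP to B3LYP/6-31G(d)//B3LYP-D3(BJ)/def2-SVP, in electronic energy in the gas phase, raises the barrier, counted from the reactant at its lowest located minimum, by 1.9 kcal/mol (this shift includes the effect of dropping the dispersion correction). Turning to the next pair of levels, going from B3LYP-D3(BJ)/def2-SVP to PBE0-D3(BJ)/def2-SVP//B3LYP-D3(BJ)/def2-SVP, in electronic energy in the gas phase, raises the barrier, counted from the reactant at its lowest located minimum, by 1.6 kcal/mol. For its companion, going from B3LYP-D3(BJ)/def2-SVP to PBE0-D3(BJ)/def2-TZVP//B3LYP-D3(BJ)/def2-SVP, in electronic energy in the gas phase, raises the barrier, counted from the reactant at its lowest located minimum, by 1.5 kcal/mol. For the remaining level, going from B3LYP-D3(BJ)/def2-SVP to M06-2X/def2-TZVP//B3LYP-D3(BJ)/def2-SVP, in electronic energy in the gas phase, raises the barrier, counted from the reactant at its lowest located minimum, by 5.0 kcal/mol.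

What is shown by these figures concerns these levels and this saddle point only. As for the barriers themselves, the barrier in electronic energy above the reactant at its lowest located minimum in the gas phase, always with the saddle point and the minima on both sides as optimised at B3LYP-D3(BJ)/def2-SVP, comes to 31.4 kcal/mol at B3LYP-D3(BJ)/def2-SVP, 33.2 kcal/mol at B3LYP/6-31G(d), 33.9 kcal/mol at B3LYP/def2-SVP, 36.4 kcal/mol at M06-2X/def2-TZVP, 33.0 kcal/mol at PBE0-D3(BJ)/def2-SVP and 32.9 kcal/mol at PBE0-D3(BJ)/def2-TZVP.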